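`O=[N:3][N:2]1[CH2:7][CH2:4]1`

The reactant carries a nitroso group on a ring nitrogen: N2 stands in a three-membered ring with the two methylene carbons C4 and C7, and its third bond runs to N3, which holds the doubly bonded oxygen. The two ring carbons bear hydrogens and no further group. The reaction as drawn is `O=[N:3][N:2]1[CH2:7][CH2:4]1>>O=[N+:3]=[N-:2].[CH2:7]=[CH2:4]`. The step drawn here, read from left to right, is a cheletropic loss of nitrous oxide from an N-nitrosoaziridine. Reading the two sides against each other, C7-N2 and C4-N2 break, so N2 leaves the ring and stays bonded to N3 alone. The oxygen stays on N3 on both sides as drawn. On the right, C7-C4 rises to a double bond and N2-N3 gains double-bond character, with a formal positive charge on N3 and a formal negative charge on N2. The saddle point of this step and the minima on both sides were optimised at B3LYP-D3(BJ)/def2-SVP in gas phase, and every other level named here is a single point on those geometries. How high does the saddle point stand above the reactant? How far do the separated products lie from the reactant in energy? And how much do these answers differ from level to level?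

Barriers are counted from the reactant at its lowest located minimum; unless something else is named they are given in electronic energy, in the gas phase, at B3LYP-D3(BJ)/def2-SVP. For the ring opening and loss of the two fragments, the calculation finds a 25.6 kcal/mol barrier in electronic energy above the reactant at its lowest located minimum at B3LYP-D3(BJ)/def2-SVP in the gas phase. The two sides of the reaction are separated by a reaction energy of -23.6 kcal/mol in electronic energy between the separate, relaxed molecules of the two sides at B3LYP-D3(BJ)/def2-SVP in the gas phase.

The next level differs from the geometry's own in its basis set alone. This single point yields a 23.1 kcal/mol barrier in electronic energy above the reactant at its lowest located minimum at B3LYP-D3(BJ)/6-31G(d)//B3LYP-D3(BJ)/def2-SVP in the gas phase. For the two sides, the same single point returns a reaction energy of -21.4 kcal/mol in electronic energy between the separate, relaxed molecules of the two sides at B3LYP-D3(BJ)/6-31G(d)//B3LYP-D3(BJ)/def2-SVP in the gas phase. What is the shift in the barrier? Going from B3LYP-D3(BJ)/def2-SVP to B3LYP-D3(BJ)/6-31G(d)//B3LYP-D3(BJ)/def2-SVP, in electronic energy in the gas phase, lowers the barrier, counted from the reactant at its lowest located minimum, by 2.5 kcal/mol.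

Two levels remain, and they share one basis set while their functionals differ. The first of them yields a 31.2 kcal/mol barrier in electronic energy above the reactant at its lowest located minimum at M06-2X/def2-TZVP//B3LYP-D3(BJ)/def2-SVP in the gas phase. Its single points on the separate molecules return a reaction energy of -21.0 kcal/mol in electronic energy between the separate, relaxed molecules of the two sides at M06-2X/def2-TZVP//B3LYP-D3(BJ)/def2-SVP in the gas phase. The shift in the barrier is again stated against the geometry's own level: going from B3LYP-D3(BJ)/def2-SVP to M06-2X/def2-TZVP//B3LYP-D3(BJ)/def2-SVP, in electronic energy in the gas phase, raises the barrier, counted from the reactant at its lowest located minimum, by 5.6 kcal/mol. The second of the two yields a 29.3 kcal/mol barrier in electronic energy above the reactant at its lowest located minimum at ωB97M-V/def2-TZVP//B3LYP-D3(BJ)/def2-SVP in the gas phase. For the separate molecules it returns a reaction energy of -21.8 kcal/mol in electronic energy between the separate, relaxed molecules of the two sides at ωB97M-V/def2-TZVP//B3LYP-D3(BJ)/def2-SVP in the gas phase. The last shift to state is that of this barrier: going from B3LYP-D3(BJ)/def2-SVP to ωB97M-V/def2-TZVP//B3LYP-D3(BJ)/def2-SVP, in electronic energy in the gas phase, raises the barrier, counted from the reactant at its lowest located minimum, by 3.7 kcal/mol.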